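Notes to self on `NC(C[C:4](O)=[O:2])[CH:6]=[CH2:1]>>NC(C[CH:4](O)[OH:2])[C:6]#[CH:1]`. The reactant `[CH2:1]=[CH:6]C(N)C[C:4](=[O:2])O` has a terminal vinyl group, C6 and C1, each carrying a hydrogen that matters here: H6 on C6 and H1 on C1. C6 is attached to the carbon that bears the amino group. That carbon is attached to a methylene group, and the methylene group to the carboxyl carbon C4. C4 carries a hydroxyl group and the carbonyl oxygen O2. The amino group sits next to C6 and is not one of the reacting atoms.

Comparing reactant and product `[CH:1]#[C:6]C(N)C[CH:4](O)[OH:2]`: C6-H6 breaks and C4-H6 forms. C1-H1 breaks and O2-H1 forms. In the drawn structures C6-C1 goes from a double to a triple bond, and C4-O2 drops to a single bond. The vinyl group gives up two hydrogens and the carboxyl group takes both, so the product has an alkyne and a carbon with two hydroxyl groups and a hydrogen. The reacting atoms C6, C1, H1, O2, C4 and H6 form a ring of six atoms at the transition state.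

What would one expect from the structures alone? The forecaster reasoned that making a triple bond from a double bond should cost a great deal of energy. It thought that adding hydrogen to the carboxyl group would give back next to nothing. The forecaster expected a barrier above that energy cost, with a six-membered ring that would have to hold a linearising alkyne fragment. The forecaster pictured H1 as proton-like and expected its new bond to the basic carbonyl oxygen to be nearly made. It reasoned that H6 would be hydride-like, and that C4 should be a poor acceptor for it. The forecaster therefore expected C6-H6 to be stretched but less changed than O2-H1.

Now the geometry of the saddle point. The calculation gives 1.45 Å for C4-H6 and 1.10 Å for O2-H1 and 1.26 Å for C6-H6 and 1.63 Å for C1-H1 at the transition state. On the bond to oxygen: the forecast of 1.20 Å for O2-H1 came out 0.10 Å too long, which counts as a hit. On the breaking bond at C6: the forecast of 1.40 Å for C6-H6 came out 0.14 Å too long, which counts as a hit.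

How far has each bond changed? For the definitions: charges are IAO charges and bond orders are Wiberg bond orders in the IAO basis, at B3LYP-D3(BJ)/def2-SVP on the data set's geometries. For the H1 pair, C1-H1 stands at 71% of its change in bond order at the transition state, and O2-H1 stands at 70% of its change in bond order. For the H6 pair, C6-H6 stands at 41% of its change in bond order, and C4-H6 stands at 38% of its change in bond order. On these two hydrogens compared: the blind forecast that O2-H1 would be further along than C6-H6 at the transition state holds: at the transition state, C6-H6 is less advanced than O2-H1. Averaged over the ring, the four forming and breaking bonds have made 55% of their change in bond order on average at the transition state, and this is a central transition state. What do the two hydrogens look like in charge? The calculation gives 0.30 e on H1 at the transition state and 0.10 e on H6. The two multiple bonds show C6-C1 with a bond order of 2.17 and C4-O2 with a bond order of 1.22.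

Energies next, with the convention stated once: the level is B3LYP-D3/TZVP in the gas phase and the energies are given in electronic energy, unless something else is named; a barrier is counted from the reactant as the data set optimised it on its own. The RGD1 data set reports no path followed from this saddle point at a DFT level; it assigned the saddle point to this reaction with a trained classifier; the energies, at B3LYP-D3/TZVP, are the set's own, and the bond orders and charges are ours, at B3LYP-D3(BJ)/def2-SVP on the set's geometries. The calculation gives a barrier of 107.1 kcal/mol in electronic energy at B3LYP-D3/TZVP in the gas phase (above the reactant as the data set optimised it on its own). On the height: the blind forecast of 65.0 kcal/mol for the barrier in electronic energy at B3LYP-D3/TZVP in the gas phase (above the reactant as the data set optimised it on its own) came out 42.1 kcal/mol too low. Comparing the two sides, the calculation gives a reaction energy in electronic energy at B3LYP-D3/TZVP in the gas phase (between the molecules of the two sides, each as the data set optimised it on its own) that comes to 38.8 kcal/mol. For the back reaction the calculation gives a 68.3 kcal/mol reverse barrier in electronic energy at B3LYP-D3/TZVP in the gas phase (above the product as the data set optimised it on its own).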